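On the drawing `CC(=O)OCc1ccc(-[c:3]2[n:1][n:8][n:9](C)[n:5]2)o1>>CC(=O)OCc1ccc([C:3]#[N+:5][N-:9]C)o1.[N:1]#[N:8]` a methyl group sits on N9, and a furan ring stands on C3, joined through its carbon next to the ring oxygen. The starting molecule is a tetrazole: a five-membered ring of four nitrogens and one carbon, running C3, N1, N8, N9, N5 and back to C3. N1 and N5 are the two neighbours of C3, and N8 and N5 are the two neighbours of N9. N1, N8 and N5 carry no group. The other furan carbon beside the ring oxygen carries a methylene group, and that methylene holds an acetate ester through its single-bonded oxygen. Two bonds of the tetrazole ring break, C3-N1 and N9-N8. N1 and N8 leave as a molecule of dinitrogen, in which N8-N1 rises to a triple bond. The other product is an open-chain nitrile imine. In it, C3-N5 rises to a triple bond, N5 has a formal positive charge, and N9 has a formal negative charge.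

Of this reaction's class 48 reactions are computed by us and summarised on a card (the numbers of one class's reactions, counted together); each is, as drawn, a loss of dinitrogen from a 2-substituted tetrazole to a nitrile imine; without exception they start from a 2-methyltetrazole whose position 5 bears a furan-2-yl ring with a group at its own position 5. The level is ωB97M-V/def2-TZVP//B3LYP-D3(BJ)/def2-SVP in the gas phase, the energies are electronic, and a barrier counts from the minimum at the reactant end of the path. Half of the card's barriers lie under 51.4 kcal/mol, half over it; the middle eight tenths reach from 50.6 kcal/mol to 52.1 kcal/mol. The card checks itself: one member is left out and estimated by the median of the rest, and so each in turn; the mean miss is 0.5 kcal/mol, and for 100% of the members the estimate comes within two kcal/mol. The card's estimate for this reaction, made without it, comes to 51.4 kcal/mol. Computed for this reaction itself, the barrier is 51.5 kcal/mol. Held against the range that eight in ten of the card's barriers fill, this barrier lies inside it. By 0.1 kcal/mol the estimate is too low: a miss smaller than the card's mean error, 0.5 kcal/mol. At the saddle point, for C3-N1 eight of ten of the card's reactions have 1.80 Å to 1.81 Å, the card estimates 1.81 Å, and the calculation gives 1.81 Å; for N9-N8 eight of ten of the card's reactions have 2.07 Å to 2.13 Å, the card estimates 2.10 Å, and the calculation gives 2.11 Å.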